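`COC(=O)[C:7](CO)=[CH2:5].C[C:2](=[O:1])[O:4][OH:3]`

Look first at what sits on the reacting atoms. C7 carries an ester group and a hydroxymethyl group, and it is double-bonded to C5, a bare methylene end. In the other molecule, O3 carries H3 and is bonded to O4. O4 sits on C2, which also holds a methyl group and the carbonyl oxygen O1.

The step as drawn runs `COC(=O)[C:7](CO)=[CH2:5].C[C:2](=[O:1])[O:4][OH:3]>>COC(=O)[C@:7]1(CO)[CH2:5][O:3]1.C[C:2]([OH:1])=[O:4]`.

As drawn, from left to right, this step is an epoxidation of an alkene by a peracid (the Prilezhaev reaction).

What must change? Three bonds form: C5-O3, C7-O3 and H3-O1. Two break: O3-H3 and O3-O4. C5-C7 drops to a single bond, C2-O1 drops to a single bond, and O4-C2 rises to a double bond.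

How high should the climb be? The forecaster reasoned that the ester group on C7 would drain electron density from the double bond, which would slow attack by the peroxide oxygen. It reasoned that the hydroxymethyl group would offset part of this. And the energy of the whole step? The forecaster argued that the step would trade a weak oxygen-oxygen bond and a carbon-carbon pi bond for two strong carbon-oxygen single bonds and a carbonyl, though it was mistaken to count the carbonyl, which only replaces the one the peracid loses. It expected the new three-membered ring to take back part of that gain.

Now you need a reference for every energy. The level is ωB97M-V/def2-TZVP//B3LYP-D3(BJ)/def2-SVP in the gas phase, the energies are given in electronic energy and a barrier is counted from the separated molecules, unless something else is named.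

So how high is the saddle point? The calculation finds a barrier that comes to 23.0 kcal/mol in electronic energy above the separated molecules at ωB97M-V/def2-TZVP//B3LYP-D3(BJ)/def2-SVP in the gas phase.

The blind forecast of 24.0 kcal/mol for the barrier in electronic energy above the separated molecules at ωB97M-V/def2-TZVP//B3LYP-D3(BJ)/def2-SVP in the gas phase was 1.0 kcal/mol too high, which counts as a hit.

Now bring in the zero-point energy, and you get a barrier that comes to 22.8 kcal/mol in electronic energy with zero-point energy above the separated molecules at ωB97M-V/def2-TZVP//B3LYP-D3(BJ)/def2-SVP in the gas phase.

Enthalpy comes next, with a barrier that comes to 22.8 kcal/mol in enthalpy above the separated molecules at ωB97M-V/def2-TZVP//B3LYP-D3(BJ)/def2-SVP in the gas phase.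

Going from electronic energy to enthalpy at B3LYP-D3(BJ)/def2-SVP in the gas phase moves the barrier, counted from the separated molecules, by 0.2 kcal/mol: the two values count as about the same.

And free energy? You now have a barrier that comes to 34.6 kcal/mol in free energy (harmonic, 1 atm) above the separated molecules at ωB97M-V/def2-TZVP//B3LYP-D3(BJ)/def2-SVP in the gas phase.

Going from electronic energy to free energy (harmonic, 1 atm) at B3LYP-D3(BJ)/def2-SVP in the gas phase raises the barrier, counted from the separated molecules, by 11.6 kcal/mol.

The treatment of the low modes then gives a barrier that comes to 35.7 kcal/mol in free energy (low modes after Grimme, 1 atm) above the separated molecules at ωB97M-V/def2-TZVP//B3LYP-D3(BJ)/def2-SVP in the gas phase.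

The standard state of a free energy is the reference at which every species is taken: a fixed pressure for a gas, a fixed concentration for dissolved molecules.

Switch to that concentration and you find a barrier that comes to 32.7 kcal/mol in free energy (harmonic, 1 M) above the separated molecules at ωB97M-V/def2-TZVP//B3LYP-D3(BJ)/def2-SVP in the gas phase.

With the low-mode treatment, the same standard state gives a barrier that comes to 33.8 kcal/mol in free energy (low modes after Grimme, 1 M) above the separated molecules at ωB97M-V/def2-TZVP//B3LYP-D3(BJ)/def2-SVP in the gas phase.

Where does the step lead? The path ends with a -50.5 kcal/mol reaction energy in electronic energy between the minima at the two ends of the path at ωB97M-V/def2-TZVP//B3LYP-D3(BJ)/def2-SVP in the gas phase.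

It also shows a -49.9 kcal/mol reaction energy in electronic energy between the minima at the two ends of the path at B3LYP-D3(BJ)/def2-SVP in the gas phase.

The separate molecules give a -48.4 kcal/mol reaction energy in electronic energy between the separate, relaxed molecules of the two sides at ωB97M-V/def2-TZVP//B3LYP-D3(BJ)/def2-SVP in the gas phase.

The blind forecast of -55.0 kcal/mol for the reaction energy in electronic energy between the separate, relaxed molecules of the two sides at ωB97M-V/def2-TZVP//B3LYP-D3(BJ)/def2-SVP in the gas phase was 6.6 kcal/mol too low.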